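`COC[C@H:9]([OH:1])[CH3:10]>>COC[CH:9]=[O:1].[CH4:10]` is the first reaction, and `C[N:7]([CH2:11][O:6]N)[CH2:2]C>>C[N:7]=[CH2:11].C[CH2:2][O:6]N` is the second reaction. For the alcohol that comes apart into an aldehyde and methane and the amine that comes apart into an imine and ethoxyamine, how close do the two barriers lie, in electronic energy and in free energy?

Take the alcohol on the left of the first drawing. It is a three-carbon chain with a methoxy group at one end and a hydroxyl group on the middle carbon, C9. That carbon holds four different things: the oxygen O1, the methyl carbon C10, one hydrogen, and a methylene that joins it to the methoxy group. It is a stereocentre, and the drawing gives it one defined configuration. The oxygen O1 carries the hydrogen H1, the one hydrogen in the molecule that is bonded to oxygen.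

Now read the labels across the arrow. H1 leaves O1 and ends up on C10: O1-H1 breaks and C10-H1 forms. C9-C10 breaks as well, and the methyl group departs with H1 on board as methane. C9-O1 rises to a double bond, and C9 becomes the carbon of an aldehyde. The tally for this drawing is two bonds broken, one formed and one raised in order. O1, H1, C10 and C9 form a ring of four atoms at the transition state. The methoxy group and the methylene carry no labels and come across the arrow untouched. The right side holds methoxyacetaldehyde with five heavy atoms and methane with one, and the stereocentre is gone.

Counting bonds to hydrogen on the alcohol gives three on the methoxy methyl, two on the methylene, one on C9, three on C10 and one on O1: ten in all. On the right side the aldehyde has six and methane has four, which is ten again. The count stands level across the arrow, while one bond from hydrogen to oxygen has given way to one bond from hydrogen to carbon.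

Now the amine on the left of the second drawing. Its nitrogen N7 bears three carbons: a methyl group, the methylene C2 of an ethyl group, and the methylene C11. C11 bridges N7 and the oxygen O6, and O6 in turn carries a terminal amino group. Read along that arm, the molecule runs nitrogen, carbon, oxygen, nitrogen. The drawing marks no stereocentre here.

Across the arrow, C2-N7 breaks and C2-O6 forms, which moves the ethyl group from N7 onto O6. C11-O6 breaks as well, and that parts the two products. C11-N7 rises to a double bond. The tally is again two bonds broken, one formed and one raised in order. C2, O6, C11 and N7 form a ring of four atoms at the transition state. The right side holds an imine, with the methyl group still on N7 and C11 now a terminal methylene, and ethoxyamine, in which O6 sits between the ethyl group and the amino group. The seven heavy atoms of the amine split into three and four.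

The bonds to hydrogen on the amine are three on the methyl group at N7, two on C11, two on C2, three on the methyl end of the ethyl group and two on the amino group: twelve. On the right side the imine has five and ethoxyamine has seven, which is twelve again. Every hydrogen stays on the atom that held it at the start.

Lay the two arrows next to each other. Each begins with one neutral molecule and finishes with two. Each turns a single bond from carbon to a heteroatom into a double bond, carbon to oxygen in the alcohol and carbon to nitrogen in the amine. The rings differ in what they hold: the alcohol's ring contains a hydrogen, and the amine's ring runs carbon, oxygen, carbon, nitrogen, all heavy atoms. In the alcohol a hydrogen crosses from oxygen to carbon; in the amine a carbon crosses from nitrogen to oxygen. The elements differ too: the alcohol has two oxygens and no nitrogen, the amine two nitrogens and one oxygen. One product of the alcohol is a plain hydrocarbon, and both products of the amine hold nitrogen.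

Line the alcohol up against the amine, and one or more of the bonds that form or break in the first reaction end at a hydrogen atom, in the second reaction none does; both start from one molecule and end as more than one; the two are paired because their electronic barriers lie within 5.0 kcal/mol, their heavy atoms within three, they share no molecule and are not of one class.

Each barrier is counted from the minimum at the reactant end of the path; all stand at ωB97M-V/def2-TZVP on geometries from B3LYP-D3(BJ)/def2-SVP in the gas phase. Temperature 298.15 K; zero-point and thermal terms from a frequency calculation at B3LYP-D3(BJ)/def2-SVP. For the first reaction, in kcal/mol: 89.2 in electronic energy, 83.7 with zero-point energy, 83.8 as an enthalpy, 83.4 as a free energy (harmonic, 1 atm), 83.4 as a free energy (low modes after Grimme, 1 M). The second reaction's barrier in kcal/mol: electronic energy 88.6; with zero-point energy 84.5; enthalpy 84.9; free energy (harmonic, 1 atm) 84.3; free energy (low modes after Grimme, 1 M) 84.2. Moving the standard state from 1 atm to 1 M leaves both free-energy barriers as they are: in each reaction one species goes in and one saddle point comes out. What is left of the last step once the standard state is set aside, 0.0 in the first reaction and -0.1 kcal/mol in the second, is the low modes' treatment after Grimme.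

In electronic energy and in free energy (low modes after Grimme, 1 M) alike the two barriers lie within 1.0 kcal/mol of each other. Zero-point energy gives -1.4, the step to enthalpy -0.3, the step to free energy +0.2 and the last step +0.1 kcal/mol to the first reaction's barrier less the second's: in sum -1.4 kcal/mol, from +0.6 kcal/mol in electronic energy to -0.8 kcal/mol in free energy (low modes after Grimme, 1 M); a plus raises the first reaction's barrier against the second's. The largest of the four parts is that of zero-point energy; in 81 of every 100 pairs of this kind (a hydrogen at the changing bonds in one reaction alone; both from one molecule to more than one) drawn as this one is, computed alike, in which one step leads at all, the same step leads. With zero-point energy the first reaction's barrier changes by -5.5 and the second reaction's by -4.1 kcal/mol: the lower step, by 1.4 kcal/mol, is the first reaction's.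

O1-H1 is the hydroxyl bond of the alcohol, on the oxygen attached to the middle carbon of its chain, C9. The first reaction has ten modes above 2,500 cm-1 in the reactant and nine at the saddle point; the second has twelve and twelve; in both the first count equals the number of bonds to hydrogen atoms; O1-H1, the one bond to hydrogen that breaks in the first reaction, stands beside one such mode that is missing at its saddle point; the second reaction has no bond to hydrogen that breaks and keeps every such mode. Each molecule as drawn splits into its bonds to hydrogen and everything else, and the first reaction's zero-point step has -5.3 from the modes above 2,500 cm-1 and -0.2 kcal/mol from all other modes together, the second's +0.3 and -4.4 kcal/mol: the part of the modes above 2,500 cm-1 is the lower in the first reaction, by 5.6 kcal/mol. Back with the alcohol and the amine, in this pair, as in 82 of 100 of its kind, the lower zero-point step is that of the reaction with a hydrogen among the atoms whose bonds form or break; here every pair of the kind is counted, whichever step leads, and only the two zero-point steps are compared. Stretches of bonds to hydrogen make up the modes above 2,500 cm-1; the first reaction's saddle point has one such stretch fewer than the reactant, that of the bond to hydrogen that breaks, and that stretch's zero-point energy comes off the barrier; all other modes together take back 4.2 kcal/mol of the 5.6 kcal/mol that the modes above 2,500 cm-1 put between the two zero-point steps.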